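`[Ni:5](<-[C:1]1N(c2c(C)cccc2C)C=CN1c1c(C)cccc1C)([Br:3])[CH2:6][CH2:4]c1c(c(c2NC(C(=O)c2c1)=O)Br)Br`

The organic partner is a dibromoisatin bearing an ethyl chain, bound to Ni5 through the chain end C6: `[Ni:5](<-[C:1]1N(c2c(C)cccc2C)C=CN1c1c(C)cccc1C)([Br:3])[CH2:6][CH2:4]c1c(c(c2NC(C(=O)c2c1)=O)Br)Br>>[NiH:5]<-1(<-[C:1]2N(C=CN2c2c(cccc2C)C)c2c(cccc2C)C)([Br:3])<-[CH2:6]=[CH:4]1c1cc2C(C(Nc2c(Br)c1Br)=O)=O`. The isatin part is a benzene ring fused to a ring that holds an amide nitrogen and a ketone, and its bromines sit on neighbouring benzene carbons, between the carbon carrying the chain and the carbon carrying the ring nitrogen. Both C6 and C4 are methylene carbons at the start, and C4 is the one attached to the benzene ring. What happens here is the loss of a beta hydrogen from a nickel alkyl to the metal. The hydrogen in question is H4, on C4. At the start Ni5 bears a dixylyl imidazolylidene carbene and bromide. The carbene carbon is labelled C1, and the bromide is labelled Br3. OrbMol v2 (a neural network potential) provided energies and structures.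

Arrows in the drawing mark ligand atoms that lend electrons to the metal, and arrows from neighbouring carbons stand together for one side-on hold. Read that way, the end drawing keeps the isatin ring on C4 and both ligands on Ni5. In the drawing Ni5-H4 forms, and C4-H4 breaks; C4 joins Ni5 as part of the bound alkene.

What does the drawing leave open? Does H4 already feel the metal at the start? The drawing omits it, but at the start H4 and C4 are already held by Ni5, an agostic contact. How do the groups stand around Ni5 at each end? At the start C6 stands across Ni5 from C1, at the end the former H4 from Br3, and no rearranged form was calculated. What spin state does the complex carry? The complex was taken as a singlet throughout.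

How far has the hydrogen travelled at each point? Ni5-H4 is 1.63 Å before the step, 1.44 Å in the transition structure and 1.44 Å after the step. Before the step C4-H4 measures 1.21 Å, and Ni5-C4 is 2.11 Å before the step. No length is given for C4-H4 at the transition state, where the method is less certain.

What does the chain do meanwhile? Before the step Ni5-C6 is 1.88 Å, at the transition state 2.01 Å. C6-C4 is 1.40 Å in the transition structure, against 1.48 Å before the step and 1.36 Å after the step.

Do the ligands take part? Before the step Ni5-Br3 is 2.29 Å, at the saddle point 2.35 Å, after the step 2.39 Å. Ni5-C1 is 1.95 Å before the step, 1.90 Å at the transition state and 1.87 Å after the step.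

What does the step cost? OrbMol v2 imitates ωB97M-V/def2-TZVPD; a small network taught at this level on similar steps corrected the electronic energies. The energies follow from here. Energies are gas-phase electronic energy, counted from the starting form. On that scale the step crosses a 3.3 kcal/mol barrier. The barrier is that of one starting conformer. The second minimum sits 2.0 kcal/mol above the first. One barrier of the step, forward or back, is near the error of the method. Zero-point energy is missing from the electronic energies, and a hydrogen moves in this step. With zero-point energy the reverse barrier lies under one kcal/mol.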